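The forecaster could see two drawn molecules, the product they give, and the list of bonds that change. It could see no energy, no distance and no orbital of the calculation. As for the names, partner A is `[CH2:2]=[CH:4]/[CH:9]=[CH:3]/[N+](=O)[O-]`, which bears C2, C3, C4 and C9, and partner B is `O=C/[CH:1]=[CH:7]/C(F)(F)F`, which bears C1 and C7. In partner A the nitro group stands on C3, and the chain runs from C3 through C9 and C4 to the methylene end C2. In partner B the aldehyde group stands on C1 and the trifluoromethyl group on C7.

What must happen can be read from the drawings. C2-C7 forms and C3-C1 forms, so a six-membered carbon ring closes. C4-C9 rises to a double bond. C2-C4 drops to a single bond, C9-C3 drops to a single bond, and C7-C1 drops to a single bond. The path asked about is the exo one, with the enal s-cis.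

How high would the climb be? The forecaster reasoned that the nitro group drains one partner, and that the aldehyde and trifluoromethyl groups drain the other. It reasoned that neither electronic pairing would be strong. The barrier was therefore expected to lie above that of a matched pair.

How long would the two new bonds be at the saddle point? The forecaster argued that the nitro group would take orbital weight from C3, and that the aldehyde group would do the same at C1. It expected the weight to sit at C2 and at C7 instead. The C2-C7 contact should then be the closer of the two, and the C3-C1 contact should be pushed further out.

Where on the way from reactants to product would the saddle point lie? The forecaster thought of a demanding climb on a mismatched pair, set against bonds that should still be a good way from made. It guessed a central transition state.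

Now the geometry. The optimised saddle point, in which the reacting atoms form a ring of six atoms, has C2-C7 at 2.11 Å at the transition state. The forecast of 2.12 Å for C2-C7 came out 0.01 Å too long, which counts as a hit. For comparison, the finished ring shows C2-C7 at 1.55 Å at the product end of the path.

The other contact comes next. The same structure has C3-C1 at 2.46 Å at the transition state. On this distance, the forecast of 2.45 Å for C3-C1 came out 0.01 Å too short, which counts as a hit.

The orbitals of the separate partners bear on the pairing. In the calculation, the gap from the HOMO of partner A to the LUMO of partner B at B3LYP-D3(BJ)/def2-SVP, 4.8 eV, and the gap from the HOMO of partner B to the LUMO of partner A at B3LYP-D3(BJ)/def2-SVP, 4.8 eV, are about the same.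

An energy needs its convention, which is this: barriers are counted from the separated molecules; unless something else is named they are given in electronic energy, in the gas phase, at ωB97M-V/def2-TZVP//B3LYP-D3(BJ)/def2-SVP. The climb comes out as a barrier of 15.3 kcal/mol in electronic energy above the separated molecules at ωB97M-V/def2-TZVP//B3LYP-D3(BJ)/def2-SVP in the gas phase. The blind forecast of 27.0 kcal/mol for the barrier in electronic energy above the separated molecules at ωB97M-V/def2-TZVP//B3LYP-D3(BJ)/def2-SVP in the gas phase came out 11.7 kcal/mol too high. The whole step has a -48.4 kcal/mol reaction energy in electronic energy between the separate, relaxed molecules of the two sides at ωB97M-V/def2-TZVP//B3LYP-D3(BJ)/def2-SVP in the gas phase.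

How far have the bonds come at the top? A word on the measures: the charges are IAO charges and the bond orders are of Wiberg's kind, in the IAO basis, at B3LYP-D3(BJ)/def2-SVP. By these measures, C2-C7 has covered 42% of the way to its product bond order at the transition state, and C3-C1 has covered 25% of the way to its product bond order. On average the two forming bonds stand at 34% of their change in bond order. Regarding the place of the saddle point on the way, the blind forecast that the transition state would be central does not hold: this is an early transition state.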